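`COC(OC)[c:3]1[n:6][n:7][n:5](-c2ccccc2)[n:2]1`

Let us look at the board before we say anything about energy. On the ring carbon C3 sits a dimethoxymethyl group, and on N5 sits a phenyl group; N2 lies between these two atoms, bonded to both. The other way round the ring, N6 and N7 link C3 to N5. The ring has five members, one carbon and four nitrogens. We draw the reaction as `COC(OC)[c:3]1[n:6][n:7][n:5](-c2ccccc2)[n:2]1>>COC(OC)[C:3]#[N+:2][N-:5]c1ccccc1.[N:6]#[N:7]`.

As drawn, from left to right, this step is a loss of dinitrogen from a 2,5-disubstituted tetrazole to a nitrile imine.

Two bonds break, C3-N6 and N5-N7. N6 and N7 leave as dinitrogen. C3, N2 and N5 remain as a chain, drawn with a positive charge on N2 and a negative charge on N5.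

What should this cost? From the structures one would expect the price to lie in giving up the stabilization of the ring and in building a high-energy dipole. The forecaster reasoned that the phenyl group on N5 would spread the negative charge into its own ring and ease both the barrier and the product energy. It reasoned that the dimethoxymethyl group would offer no conjugation to C3 and that its two oxygens would slightly raise the cost of cationic character at N2. For the products, the forecaster argued that the two new triple bonds would be set against the loss of the ring bonds. It expected the electronic balance to end uphill, with the phenyl conjugation keeping it from being worse.

Now we need a number and a convention for it. The level is ωB97M-V/def2-TZVP//B3LYP-D3(BJ)/def2-SVP in the gas phase and the energies are given in electronic energy, unless something else is named; a barrier is counted from the reactant at its lowest located minimum.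

For the saddle point the calculation gives a barrier in electronic energy above the reactant at its lowest located minimum at ωB97M-V/def2-TZVP//B3LYP-D3(BJ)/def2-SVP in the gas phase that comes to 47.5 kcal/mol. The blind forecast of 39.0 kcal/mol for the barrier in electronic energy above the reactant at its lowest located minimum at ωB97M-V/def2-TZVP//B3LYP-D3(BJ)/def2-SVP in the gas phase lies 8.5 kcal/mol under the calculated value.

Let us walk through the other kinds of energy for this same saddle point. Next on the board comes a barrier in electronic energy with zero-point energy above the reactant at its lowest located minimum at ωB97M-V/def2-TZVP//B3LYP-D3(BJ)/def2-SVP in the gas phase that comes to 43.9 kcal/mol. Enthalpy brings a barrier in enthalpy above the reactant at its lowest located minimum at ωB97M-V/def2-TZVP//B3LYP-D3(BJ)/def2-SVP in the gas phase that comes to 44.6 kcal/mol. With free energy we write a barrier in free energy (harmonic, 1 atm) above the reactant at its lowest located minimum at ωB97M-V/def2-TZVP//B3LYP-D3(BJ)/def2-SVP in the gas phase that comes to 42.6 kcal/mol. Changing the treatment of the low modes brings a barrier in free energy (low modes after Grimme, 1 atm) above the reactant at its lowest located minimum at ωB97M-V/def2-TZVP//B3LYP-D3(BJ)/def2-SVP in the gas phase that comes to 43.1 kcal/mol.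

For dissolved species, the standard state of a free energy is a fixed reference concentration at which every species is counted. On that footing we note a barrier in free energy (harmonic, 1 M) above the reactant at its lowest located minimum at ωB97M-V/def2-TZVP//B3LYP-D3(BJ)/def2-SVP in the gas phase that comes to 42.6 kcal/mol. The matching entry with the low modes treated the other way is a barrier in free energy (low modes after Grimme, 1 M) above the reactant at its lowest located minimum at ωB97M-V/def2-TZVP//B3LYP-D3(BJ)/def2-SVP in the gas phase that comes to 43.1 kcal/mol.

What about the zero of the count? The minimum at the reactant end of the path is a starting point of its own, and from there we have a barrier in electronic energy above the minimum at the reactant end of the path at ωB97M-V/def2-TZVP//B3LYP-D3(BJ)/def2-SVP in the gas phase that comes to 47.5 kcal/mol.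

Where does the step lead? The calculation finds an 18.6 kcal/mol reaction energy in electronic energy between the minima at the two ends of the path at B3LYP-D3(BJ)/def2-SVP in the gas phase. We also have a 20.4 kcal/mol reaction energy in electronic energy between the minima at the two ends of the path at ωB97M-V/def2-TZVP//B3LYP-D3(BJ)/def2-SVP in the gas phase. We write down a 22.0 kcal/mol reaction energy in electronic energy between the separate, relaxed molecules of the two sides at ωB97M-V/def2-TZVP//B3LYP-D3(BJ)/def2-SVP in the gas phase.

The blind forecast of 13.0 kcal/mol for the reaction energy in electronic energy between the separate, relaxed molecules of the two sides at ωB97M-V/def2-TZVP//B3LYP-D3(BJ)/def2-SVP in the gas phase lies 9.0 kcal/mol under the calculated value.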